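A chlorine on one ring and a ring fusion on the other flank the moving bond in both of these drawings. First comes `[n:1]1c(N)[nH]c(=O)c2[c:10]1[n:2](-[c:5]1[c:7](cc(c[cH:8]1)S(=O)(=O)N1CCCCC1)[Cl:3])[cH:9]n2`, compound P, a guanine core whose ring nitrogen N2 carries a chlorinated phenyl ring. Then comes `[cH:12]1c(sc2[c:16]1[c:17](-[c:18]1[c:14]([Cl:20])cc(c[cH:19]1)Cl)[cH:13]cc2)C(=O)NC[C@H](N)C(=O)O`, compound Q, a benzothiophene whose ring carbon C17 carries a dichlorophenyl ring, with an amino acid amide on the thiophene carbon bonded to sulfur.

In each the step is a turn about the bond that joins two aromatic rings, by way of the flat form. Of the four atoms beside the axis of compound P, C9 bears a hydrogen, C10 belongs to a fused ring, C8 bears a hydrogen and C7 bears a chlorine. Next to the axis of compound Q, C13 bears a hydrogen, C16 belongs to a fused ring, C19 bears a hydrogen and C14 bears a chlorine. The origin of both energies and geometries is OrbMol v2, which is a neural network potential. Note to self: the neighbour pattern is shared, and the differences start at the axis itself. N2 is a nitrogen of an imidazole ring, C17 a carbon of a benzene ring, and C10 bonds to the ring nitrogen N1 where C16 bonds to a ring carbon carrying H12. Further out, a piperidine sulfonyl group sits opposite C5 on the phenyl ring of compound P, and a chlorine sits opposite C18 in compound Q. The molecules differ in more than the groups beside the axis.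

Compound P now, walking one ring past the other. In the flat form of compound P C10 lines up with C8, and C9 with C7. In the form it leaves the angle between the two ring planes of compound P is about 60°, at the transition state 0°, in the form it reaches about 60°. At the transition state the torsion angle C10-N2-C5-C7 of compound P comes to 180°. Keep track of who carries what: N1 is a bare ring nitrogen, and H8 sits on C8 of the phenyl ring. On the edge where C10 of compound P faces C8, the closest contact at the saddle point is N1···H8 at 2.03 Å. At the transition state, where C9 of compound P meets C7, H9···Cl3 is down to 2.30 Å. The angle C9-N2-C5 of compound P is 128° at all three points. In the form it leaves N2-C5 of compound P is 1.41 Å, at the transition state 1.43 Å, in the form it reaches 1.42 Å.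

Same walk for compound Q. In the flat form of compound Q C16 lines up with C19, and C13 with C14. The twist of one ring against the other of compound Q reads 2° in the transition structure, against about 65° in the form it leaves and about 65° in the form it reaches. The torsion C16-C17-C18-C14 of compound Q measures -177° in the transition state. Here both partners on the fused edge are hydrogens, H12 on the thiophene ring and H19 on C19. On the edge where C16 of compound Q faces C19, the closest contact at the saddle point is H12···H19 at 1.62 Å. At the saddle point, where C13 of compound Q meets C14, H13···Cl20 is down to 2.19 Å. The angle C17-C18-C19 of compound Q is 120° in the form it leaves, 119° in the transition state and 120° in the form it reaches. C17-C18 of compound Q is 1.49 Å in the form it leaves, 1.51 Å in the transition structure and 1.49 Å in the form it reaches. One way over the top was computed for each molecule, and more may exist.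

On to the energies. The measure is gas-phase electronic energy, from the starting form. The computation shows a barrier of 7.9 kcal/mol for compound P and a barrier of 17.5 kcal/mol for compound Q. Each barrier comes from one starting conformer only. The end minus the start of compound P is 0.1 kcal/mol, too little to call one the lower. End minus start of compound Q comes to 0.1 kcal/mol, and the two count as level. The potential imitates ωB97M-V/def2-TZVPD. Now set the two side by side. From compound P to compound Q the barrier goes up by 9.6 kcal/mol.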